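`C=[C:11]1O[CH:5]=[C:7](C)[O:8]1>>C=[C:11]1O[CH:5]1[C:7](C)=[O:8]` is the first reaction, `[H]/[N:2]=[CH:1]/C(=C)[C:14](C)([NH2:12])[CH3:13]>>[H]/[N:12]=[C:14](\C)C(=C)[CH:1]([NH2:2])[CH3:13]` the second reaction. Both drawings keep the same set of atoms from left to right, with one molecule on each side of the arrow.

Start with the first reaction. What goes in is a five-membered ring holding two oxygens, and the ring carries a methylene group on the carbon that stands between those oxygens. That carbon is C11. Going round the ring from C11, there is an unlabelled oxygen, then C5 with its one hydrogen, then C7 with a methyl group, then O8, which closes back onto C11. C5 and C7 share the ring's carbon-carbon double bond, and C11 has its own double bond, out to the methylene carbon. The molecule therefore has two carbon-carbon double bonds, one inside the ring and one outside it, and both oxygens sit in the ring as single-bonded links.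

Now the changes. C11-C5 forms, a new bond between two ring carbons that stood apart across the unlabelled oxygen. C11-O8 breaks, which opens the old ring. C7-O8 rises to a double bond. C7-C5 drops to a single bond. That is one bond forming, one breaking and two changing order, and the reacting atoms C11, C5, C7 and O8 make a ring of four atoms at the saddle point.

What stands at the end? A three-membered ring of C11, C5 and the unlabelled oxygen, with the methylene group still on C11. O8 has turned from a ring link into a terminal carbonyl oxygen on C7, and C7 with its methyl group now hangs off C5 as an acetyl group. The hydrogens stay put: the methylene pair, the one on C5 and the three of the methyl group all keep their carbons, and every bond that changes runs between heavy atoms.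

The level is ωB97M-V/def2-TZVP on geometries from B3LYP-D3(BJ)/def2-SVP in the gas phase throughout; each barrier is counted from the minimum at the reactant end of the path. Temperature 298.15 K; zero-point and thermal terms from a frequency calculation at B3LYP-D3(BJ)/def2-SVP. For the first reaction, in kcal/mol: 72.0 in electronic energy, 68.5 with zero-point energy, 69.1 as an enthalpy, 67.7 as a free energy (harmonic, 1 atm), 67.8 as a free energy (low modes after Grimme, 1 M).

The second drawing opens with an open-chain molecule holding two nitrogens. Its middle is an unlabelled carbon that bears a methylene group and links two arms. One arm is C1, with one hydrogen, double-bonded to N2, which carries a hydrogen of its own: an imine at the end of the chain. The other arm is C14, a carbon with no hydrogen, holding one plain methyl group, a second methyl group labelled C13, and N12. N12 is an amine nitrogen with two hydrogens, and one of them is named H12.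

Two separate things move. The methyl carbon C13 goes from C14 across to C1, and H12 goes from N12 across to N2. Bond by bond: C1-C13 forms and C13-C14 breaks; N2-H12 forms and N12-H12 breaks. C14-N12 rises to a double bond, and C1-N2 drops to a single bond. That makes two bonds forming, two breaking and two changing order. The reacting atoms C1, N2, H12, N12, C14 and C13 make a ring of six atoms at the saddle point.

At the end, imine and amine have swapped arms. C14 now carries the double bond to N12, which keeps one hydrogen, and it holds on to its plain methyl group. C1 has become a carbon with four single bonds, to its hydrogen, to C13, to N2 and to the middle carbon, and N2 now has two hydrogens. The middle carbon and its methylene group stay as drawn.

From electronic energy to free energy, the second reaction's barrier in kcal/mol reads 76.0 (electronic energy), 71.0 (zero-point energy added), 71.3 (enthalpy), 70.5 (free energy, harmonic, 1 atm), 70.5 (free energy, low modes after Grimme, 1 M).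

With the ring contraction of the first reaction beside the double shift of the second reaction, in the second reaction a hydrogen is among the atoms whose bonds form or break, in the first reaction none is; both start from one molecule and end as one; the two are paired because their electronic barriers lie within 5.0 kcal/mol, their heavy atoms within three, they share no molecule and are not of one class.

Side by side, the drawings share some plain features. Each keeps its methylene group from start to end. In the first reaction the group stands on C11, one of the reacting atoms. In the second reaction the group stands on the middle carbon, which lies outside the ring of six reacting atoms. Each drawing also ends with a double bond to a heteroatom where the left side had a single bond. Where the ring shrinks, that bond is C7-O8. In the second reaction that bond is C14-N12.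

The differences are plain too. The first reaction starts from a five-membered ring and ends in a three-membered one with a new acetyl group, while the second reaction has no ring in either drawn molecule. The first reaction holds two oxygens, the second reaction two nitrogens. The second reaction hands a whole methyl group and a hydrogen from one arm to the other, while the first reaction reshuffles ring bonds around substituents that stay where they are. Counted at the saddle point, the reacting atoms make a ring of four in the first reaction and a ring of six in the second.

Moving the standard state from 1 atm to 1 M leaves both free-energy barriers as they are: in each reaction one species goes in and one saddle point comes out. The low modes' treatment after Grimme moves the first reaction's barrier by about +0.2 and the second's by about 0.0 kcal/mol in the last step, apart from the standard state.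

The second reaction's barrier is the higher in both: by 4.0 kcal/mol in electronic energy and by 2.7 kcal/mol in free energy (low modes after Grimme, 1 M), a gap narrower by 1.3 kcal/mol. Zero-point energy gives +1.5, the step to enthalpy +0.3, the step to free energy -0.6 and the last step +0.1 kcal/mol to the first reaction's barrier less the second's: in sum +1.3 kcal/mol, from -4.0 kcal/mol in electronic energy to -2.7 kcal/mol in free energy (low modes after Grimme, 1 M); a plus raises the first reaction's barrier against the second's. Of the four steps zero-point energy moves the gap most; that step leads in 74 of every 100 pairs of this kind (a hydrogen at the changing bonds in one reaction alone; both from one molecule to one) drawn as this one is, computed alike, in which one step leads at all; the parts of zero-point energy and of the step to free energy have opposite signs. Zero-point energy shifts the second reaction's barrier by -5.0 and the first reaction's by -3.5 kcal/mol; 1.5 kcal/mol lies between the two steps, and the lower one is the second reaction's.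

In the second reaction as drawn, N12-H12 is the bond from the amine nitrogen on C14 to the hydrogen H12 that ends up on N2. In the calculation, the first reaction has six modes above 2,500 cm-1 in the reactant and six at the saddle point; the second has twelve and eleven; in both the first count equals the number of bonds to hydrogen atoms; N12-H12, the one bond to hydrogen that breaks in the second reaction, stands beside one such mode that is missing at its saddle point; the first reaction has no bond to hydrogen that breaks and keeps every such mode. On the stretches of the bonds to hydrogen and on everything else, of the two zero-point steps the modes above 2,500 cm-1 give -0.2 in the first reaction and -4.6 kcal/mol in the second, 4.4 kcal/mol apart, the lower in the second reaction; all other modes together give -3.3 in the first and -0.4 kcal/mol in the second. Back to the two drawings, with H12 passing from nitrogen to nitrogen in the second reaction: in this pair, as in 79 of 100 of its kind, the lower zero-point step is that of the reaction with a hydrogen among the atoms whose bonds form or break; here every pair of the kind is counted, whichever step leads, and only the two zero-point steps are compared. The modes above 2,500 cm-1 are the stretches of the bonds to hydrogen; in the second reaction the hydrogen whose bond breaks has no such stretch at the saddle point, and that stretch's zero-point energy comes off the barrier; of the 4.4 kcal/mol that the modes above 2,500 cm-1 put between the two zero-point steps, all other modes together take back 2.9 kcal/mol.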